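The question is what this step changes at its named atoms, and what its barrier says for this reaction and for a further one of its class. The groups on and next to the reacting atoms can be read off the reaction as drawn: `C=C(C)[S:7]C.C[C:4](=[O:8])[O:6][OH:1]>>C=C(C)[S@:7](C)=[O:1].C[C:4]([OH:8])=[O:6]`. The step drawn here, read from left to right, is an oxidation of a sulfide or thiophene at sulfur by a peracid.

In the sulfide, S7 stands between two carbons and has two single bonds. One of these carbons belongs to a methyl group. The other is an alkene carbon, which also bears a second methyl group and is doubly bonded to a methylene end. The alkene is thus attached directly to S7, although neither of its carbons carries a label. The peracid holds three oxygens. O8 is doubly bonded to C4, and O6 is singly bonded to C4. O1 is joined to O6 and carries H1, so the peroxide link is O1-O6, with O1 at its open end. C4 also bears a methyl group, which carries no label and appears unchanged in the acid on the right.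

Two bonds form and two break. S7-O1 forms and O1-O6 breaks, which places O1 on the sulfur. H1-O8 forms and O1-H1 breaks, which places H1 on the oxygen that was doubly bonded to C4. At the carbon, C4-O8 drops to a single bond and O6-C4 rises to a double bond, all in the same step. The new bond at sulfur is drawn as a double bond, and S7 now bears O1 beside its two carbons, in a sulfoxide drawn with a defined configuration at S7. The second product is acetic acid, in which C4 bears O6 as its carbonyl oxygen and O8 as its hydroxyl oxygen.

Counted from the separated molecules; in this class two molecules meet at the saddle point; all at B3LYP-D3(BJ)/def2-SVP, geometries and harmonic frequencies too, as ideal gases at 298.15 K and 1 atm each. From electronic to Gibbs free energy a barrier adds three changes: zero-point energy, thermal enthalpy, and entropy times minus the temperature. The barrier goes from 4.6 kcal/mol in electronic energy to 15.2 kcal/mol in free energy: by +10.6 kcal/mol. Two molecules become one unit at the saddle point, so free motion turns into vibration: the entropy term alone comes to +10.8 kcal/mol. 69 reactions counted for the class: a median correction of +10.5 kcal/mol, four in five between +9.8 kcal/mol and +11.9 kcal/mol; here it lies inside that range. For a further reaction of the class: its electronic barrier plus 10.5 kcal/mol, margin 1.4 kcal/mol: enough in at least four of five counted reactions. Here: 4.6 kcal/mol plus 10.5 kcal/mol makes 15.1 kcal/mol, against 15.2 kcal/mol computed: 0.1 kcal/mol apart, inside the margin.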